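`C1[C@@H](Oc2cc(nc3c2cnn3C)-c2cc(c(OC)nc2)NS(C)(=O)=O)[CH2:3][N:1]([C:2](=[O:5])[CH2:4]C2CCOCC2)[CH2:6]1`

The part that moves is the link C2-N1, and you asked what barrier its turn must cross. Here is the molecule:

`C1[C@@H](Oc2cc(nc3c2cnn3C)-c2cc(c(OC)nc2)NS(C)(=O)=O)[CH2:3][N:1]([C:2](=[O:5])[CH2:4]C2CCOCC2)[CH2:6]1`

N1 sits in a pyrrolidine ring and is bonded to C3 and C6, while C2 carries O5 and C4, a methylene that bears a tetrahydropyranyl group. C3 lies next to the ring carbon that holds the aryloxy oxygen. The step is a turn about the carbon-nitrogen bond in a tertiary amide. A forecast came first, and the calculation after it. The energies and structures are those of OrbMol v2, which is a neural network potential.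

The forecaster was given the kind of step, the drawing and a short note on the start, and no number. It reasoned that this was a true amide link, with the lone pair on N1 shared into the C2-O5 carbonyl, and that the turn had to break that overlap. It judged that the ring kept N1 nearly planar and a good donor, which made rotation slightly harder than in open dialkyl amides. The tetrahydropyranyl group, one bond beyond C4, could swing away and added little strain, and with nothing around the molecule to stabilise its polar starting form, the forecaster pitched the barrier somewhat lower. At the saddle it pictured the lone pair lying roughly in the carbonyl plane, with N1 pyramidalising and C2-N1 stretching to a single-bond length. It also noted that the end forms differed only in which ring methylene faced O5, and that the slightly more positive hydrogens on C3 ought to make the end form a little lower, though the remote ether kept that gain small.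

Now the calculation. OrbMol v2 was trained to match ωB97M-V in def2-TZVPD. It followed the turn from the outset, over the top, to the finish. Barriers start from the first minimum, as gas-phase electronic energy. The climb from the outset meets a barrier of 15.4 kcal/mol. The barrier belongs to a single starting conformer. The guess for the barrier, 17.5 kcal/mol, proved 2.1 kcal/mol too high. The end lies 1.5 kcal/mol below the start, which leaves a barrier of 16.9 kcal/mol for the way back. The forecast of -0.2 kcal/mol for end minus start was 1.3 kcal/mol too high.

Now follow the atoms. C6 and C3 trade places: C6 is on the side of O5 at the outset, C3 at the finish. At the top the torsion angle O5-C2-N1-C6 comes to 56°; it is about 0° at the outset and about -175° at the finish. The torsion angle O5-C2-N1-C3 passes from about -175° through -60° at the top to about -5°. At the top both groups on N1 lean toward O5, one on each face of the carbonyl plane. Only one of the two ways over the top was followed. C2-N1 runs from 1.36 Å at the outset to 1.44 Å at the top and to 1.36 Å at the finish. On the axis at the transition state the forecaster gave 1.45 Å, which is 0.01 Å too long. The angle sum at N1 reads about 330° at the top, against 360° at the outset and 359° at the finish. The neighbouring bonds move as well: C2-O5 goes from 1.22 Å through 1.20 Å at the top to 1.22 Å, and C2-C4 is 1.52 Å at the outset, 1.50 Å at the top and 1.52 Å at the finish.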